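`C1CC1[N+:1](=[CH2:6])[O-:2].FC(F)[C:7]#[CH:3]>>FC(F)[C:7]1=[CH:3][O:2][N:1](C2CC2)[CH2:6]1`

`CC[N+:1](=[CH2:6])[O-:2].FC(F)[C:7]#[CH:3]>>CC[N:1]1[CH2:6][C:7](C(F)F)=[CH:3][O:2]1`

The two reactions drawn here belong to one class: read from left to right, each is a 1,3-dipolar cycloaddition of a nitrone to an alkyne.

The single change between the two structures lies on the nitrogen of the nitrone: the cyclopropyl member carries a cyclopropyl ring on N1, and the ethyl member carries an ethyl group there. Everything else is common to both. The nitrone has N1 doubly bonded to the methylene carbon C6 and singly bonded to O2, with a formal positive charge on N1 and a formal negative charge on O2. The alkyne is terminal: C3 bears hydrogen, and C7 bears a difluoromethyl group. In both members two bonds form, C6-C7 and O2-C3, and no bond breaks outright. C6-N1 drops to a single bond, and C7-C3, triple in the alkyne, stands as a double bond in the product. The varied group is attached to N1, an atom that gains no new bond; its neighbours C6 and O2 each gain one. Each product is a neutral five-membered ring of N1, O2, C3, C7 and C6, with the difluoromethyl group as a substituent on the ring carbon C7.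

A gap is called only where it is larger than 1.0 kcal/mol; all barriers here are electronic energies from one level, B3LYP-D3(BJ)/def2-SVP; both members' barriers are counted from the separated molecules; the geometries come from the gas phase for both media.

The barriers in the gas phase are 5.1 kcal/mol for the cyclopropyl member and 3.5 kcal/mol for the ethyl member; between the two lies a gap of 1.6 kcal/mol, the ethyl member being the lower.

For the cyclopropyl member the barrier in a conductor-like polarizable continuum model of acetonitrile is 8.1 kcal/mol, for the ethyl member it is 6.9 kcal/mol; the ethyl member's is the lower by 1.2 kcal/mol.

With the change of medium the cyclopropyl member's barrier moves by +3.0 kcal/mol and the ethyl member's by +3.4 kcal/mol: the gap (the ethyl member's barrier less the cyclopropyl member's) goes from -1.6 kcal/mol to -1.2 kcal/mol and so moves by 0.4 kcal/mol.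

Among 266 counted pairs that 274 reactions of the class form, the median size of a barrier's move is 4.0 kcal/mol, that of a gap's move 0.4 kcal/mol; 0.8 kcal/mol or less is the move of eight gaps in ten; among the 183 pairs with a called gap in the gas phase the order is the same in the conductor-like model of acetonitrile for 162, the other way round for 1 and too close to call for 20; this pair is among those counted.

Where a further pair of the class comes in, carry the gap over from the gas phase to the conductor-like model of acetonitrile unchanged and allow 0.8 kcal/mol, which covers eight cases of ten; the barriers themselves move at least twice as far: 4.0 kcal/mol in the median against 0.4 kcal/mol; the 0.8 kcal/mol comes from the spread of the gaps' moves and says nothing of the error of the continuum model.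

The gap of this pair moves by 0.4 kcal/mol, which lies within the 0.8 kcal/mol that covers eight cases of ten; the pair's order holds: the ethyl member has the lower barrier in the gas phase and in the conductor-like model of acetonitrile.

How often such an estimate holds was counted on some computed cases of the class; for further cases it may hold less often.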